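`C[C:3]1=[CH:7][C:2](C)(C)[S:9][CH:8]=[CH:5]1>>C/[C:3]([CH:7]=[C:2](C)C)=[CH:5]/[CH:8]=[S:9]`

`C[C:2]1(C)[CH:7]=[C:3](c2ccc(Br)cc2)[CH:5]=[CH:8][S:9]1>>C[C:2](C)=[CH:7]/[C:3](c1ccc(Br)cc1)=[CH:5]\[CH:8]=[S:9]`

Taken from left to right as drawn, the one reaction is a six-electron ring opening of a 2H-thiopyran, in which the bond from sulfur to the saturated ring carbon breaks, to an open-chain thiocarbonyl compound with a cis middle double bond and so is the other.

The single change between the two structures is the group on C3: a methyl group in the methyl member, a 4-bromophenyl group in the 4-bromophenyl member. On the left-hand side of each reaction stands a six-membered ring made up of S9, C2, C7, C3, C5 and C8 in that sequence; C7-C3 and C5-C8 are its double bonds, and C2 is the saturated ring carbon with its two methyl groups. On the right-hand side of each stands an open chain of the same six atoms, with S9 at one terminus and C2 at the other. The same bonds change in both members. S9-C2 breaks, and the ring is gone. S9-C8 rises to a double bond, which is the thiocarbonyl group of the chain. C2-C7 rises to a double bond, and C3-C5 rises to a double bond. C7-C3 drops to a single bond, and C5-C8 drops to a single bond. The varied group sits on C3 on both sides, and C3 is itself an atom whose bonds change: on the left-hand side it is an end of the double bond C7-C3, on the right-hand side an end of the double bond C3-C5. C3 lies outside the broken bond, with C7 between it and C2, and with C5 and C8 between it and S9. In the 4-bromophenyl member a ring carbon of the aryl group is the atom bonded to C3, and the bromine stands para to that carbon, further off from the atoms whose bonds change.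

Both reaction energies are defined alike: the difference between the reactant and the product, each at its lowest located minimum, with the left-hand side subtracted; reaction energies are ranked with their signs, the more negative being the lower, and not ranked at 1.0 kcal/mol or less apart; reactants and products keep their gas-phase structures, and the solvent model is applied to these in a single-point calculation; the reaction energies compared are electronic ones, from the single level B3LYP-D3(BJ)/def2-SVP. The reaction energies in the gas phase are 13.4 kcal/mol (the methyl member) and 14.5 kcal/mol (the 4-bromophenyl member); the two differ by 1.1 kcal/mol, with the methyl member the lower. In a conductor-like polarizable continuum model of acetonitrile the reaction energy of the methyl member is 11.3 kcal/mol and that of the 4-bromophenyl member 13.3 kcal/mol; the methyl member's reaction energy is the lower of the two, by 2.0 kcal/mol. The 4-bromophenyl member's reaction energy less the methyl member's equals the energy of an exchange on paper, in which the 4-bromophenyl member's reaction runs forwards and the methyl member's backwards. The shifts from the gas phase to the conductor-like model of acetonitrile are -2.1 kcal/mol (the methyl member) and -1.2 kcal/mol (the 4-bromophenyl member); the difference between the two changes by 0.9 kcal/mol, from +1.1 kcal/mol to +2.0 kcal/mol. The count for this class covers 222 pairs built from 205 reactions: a reaction energy shifts by 1.5 kcal/mol in the median, a difference by 0.6 kcal/mol (sizes only); eight in ten differences change by 1.3 kcal/mol at most; 181 pairs can be ranked in the gas phase, and in the conductor-like model of acetonitrile the ranking is unchanged in 173, reversed in none and lost, as too close, in 8; this pair is part of that count. If the pair is a new one of this class, carry the difference in the gas phase over unchanged; eight times out of ten the difference in the conductor-like model of acetonitrile lies within 1.3 kcal/mol of that; the lower member stays the lower in 173 of 181 pairs that can be ranked; the 0.6 kcal/mol of a difference compares with 1.5 kcal/mol for a reaction energy on its own: at least double; the counts compare one setting with the other and give no verdict on the continuum model. This pair's own difference changes by 0.9 kcal/mol between the two settings, within the rule's 1.3 kcal/mol; and the methyl member keeps the lower reaction energy from the gas phase to the conductor-like model of acetonitrile.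

How often such an estimate holds was counted on some computed cases of the class; for further cases it may hold less often.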